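A: Begin with what the forecaster could see. It had the open chain `[H]/[N:1]=[CH:7]/[C:6](C)=[CH:8]/N`, the ring `C[C:6]1=[CH:7][NH:1][CH:8]1N`, the list of bonds that change, and the level and medium. It saw no energy, no length and no bond order from the calculation.

B: And what do the drawings alone say?

A: N1 is doubly bonded to C7, C7 is singly bonded to C6, and C6 is doubly bonded to C8. C6 carries the methyl group and C8 carries the amino group. In the product N1 is joined to C8, so a ring of four atoms closes. C8-N1 forms. C6-C8 drops to a single bond. C6-C7 rises to a double bond. C7-N1 drops to a single bond.

B: How did the forecaster get from there to a barrier?

A: The forecaster pictured a four-electron electrocyclic closure, the nitrogen counterpart of a diene closing to its small ring. It reasoned that the two ends of the chain would have to twist in the same sense. The forecaster argued that the closed ring should lie above the open chain in energy, so the climb forward was expected to be large.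

B: Did it see help from the substituents?

A: The forecaster mistakenly thought the amino group would make C8 rich in electrons (the group in fact enriches the far carbon, C6), and on that premise argued that no polar route from N1 to C8 should open. It expected that group to stabilise the open form more than the ring. The methyl group was thought to be a spectator. The forecaster reasoned that the lone pair on N1 would ease the reverse opening, which to the forecaster again meant a large forward barrier.

B: And the geometry of the saddle point?

A: The forecaster expected the new bond to be partly made, and it reasoned that nitrogen is the smaller atom, so the gap should be shorter than in the all-carbon case. The forecaster concluded that the saddle point should lie closer to the ring than to the chain.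

B: Then the calculation. Start with the geometry.

A: The reacting atoms form a ring of four atoms at the saddle point, which has a single imaginary frequency of 451i cm-1. The optimised structure shows a C8-N1 distance of 2.01 Å at the transition state, against a C8-N1 distance of 1.53 Å at the product end of the path. On that distance, the blind forecast of 2.00 Å for C8-N1 at the transition state came out 0.01 Å too short, which counts as a hit.

B: How far have the bonds come? Define your terms.

A: Here by bond order is meant the Wiberg bond order in the IAO basis, by charge the IAO charge, at B3LYP-D3(BJ)/def2-SVP. The new bond has a bond order of 0.49 for C8-N1 at the transition state, and C8-N1 has made 50% of its change in bond order. The chain shows a bond order of 1.13 for C6-C8, a bond order of 1.53 for C6-C7 and a bond order of 1.39 for C7-N1. As for the course of the path, along the path the bonds change in one stage.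

B: Where does that place the saddle point?

A: The blind forecast that the transition state would be late does not hold: the transition state is central.

B: Now the energies. Under which convention?

A: For all of them the level is ωB97M-V/def2-TZVP//B3LYP-D3(BJ)/def2-SVP in the gas phase and the energies are given in electronic energy, unless something else is named; a barrier is counted from the minimum at the reactant end of the path. Ring and chain are separated by a reaction energy in electronic energy between the minima at the two ends of the path at ωB97M-V/def2-TZVP//B3LYP-D3(BJ)/def2-SVP in the gas phase that comes to 19.0 kcal/mol.

B: And the climb?

A: Two other functionals come in here: a barrier of 37.0 kcal/mol in electronic energy above the minimum at the reactant end of the path at B3LYP-D3(BJ)/def2-SVP in the gas phase, and a barrier of 37.9 kcal/mol in electronic energy above the minimum at the reactant end of the path at M06-2X/def2-TZVP//B3LYP-D3(BJ)/def2-SVP in the gas phase. The calculation then finds a barrier of 36.5 kcal/mol in electronic energy above the minimum at the reactant end of the path at ωB97M-V/def2-TZVP//B3LYP-D3(BJ)/def2-SVP in the gas phase.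

B: The verdict on the height?

A: The blind forecast of 42.0 kcal/mol for the barrier in electronic energy above the minimum at the reactant end of the path at ωB97M-V/def2-TZVP//B3LYP-D3(BJ)/def2-SVP in the gas phase came out 5.5 kcal/mol too high.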